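I start with what is drawn. The dipole `Br[C:2]#[N+:8][O-:6]` is a chain of three reacting atoms, O6, N8 and C2, and C2 bears a bromine. The partner `O=C1C=CC(=O)[CH:9]=[C:1]1Cl` is a six-membered ring with two carbonyl groups. Its C1-C9 double bond lies between them. C1 carries a chlorine, C9 a hydrogen. Each of the two carbons has a carbonyl carbon as neighbour.

Now the bonds. C2-C1 forms and O6-C9 forms. Nothing breaks. The product `O=C1C=CC(=O)[C@H:9]2[O:6][N:8]=[C:2](Br)[C@@:1]12Cl` has a new five-membered ring fused to the old one, with chlorine and bromine on neighbouring carbons.

How high is the climb? The forecaster reasoned that a double bond flanked by two carbonyl groups would be a partner the dipole likes. It reasoned that the chlorine would make that alkene still readier to react. The forecaster thought the bromine compact, yet it expected the two halogens on adjacent atoms to cost something. It expected a further cost from the reacting double bond giving up its conjugation with the carbonyl groups. For the reaction energy, the forecaster reasoned that turning two pi bonds into two sigma bonds should release a good deal. It expected the lost conjugation and the adjacent halogens to temper that gain.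

I fix my convention: barriers are counted from the separated molecules; unless something else is named they are given in electronic energy, in the gas phase, at ωB97M-V/def2-TZVP//B3LYP-D3(BJ)/def2-SVP. The saddle point has a 10.0 kcal/mol barrier in electronic energy above the separated molecules at ωB97M-V/def2-TZVP//B3LYP-D3(BJ)/def2-SVP in the gas phase. On the barrier, the blind forecast of 12.0 kcal/mol for the barrier in electronic energy above the separated molecules at ωB97M-V/def2-TZVP//B3LYP-D3(BJ)/def2-SVP in the gas phase lies 2.0 kcal/mol over the calculated value and counts as a hit. The product side shows a reaction energy in electronic energy between the separate, relaxed molecules of the two sides at ωB97M-V/def2-TZVP//B3LYP-D3(BJ)/def2-SVP in the gas phase that comes to -43.5 kcal/mol. The blind forecast of -38.0 kcal/mol for the reaction energy in electronic energy between the separate, relaxed molecules of the two sides at ωB97M-V/def2-TZVP//B3LYP-D3(BJ)/def2-SVP in the gas phase lies 5.5 kcal/mol over the calculated value.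

Next I walk through the kinds of energy. With vibrations at rest counted in, I get a 10.3 kcal/mol barrier in electronic energy with zero-point energy above the separated molecules at ωB97M-V/def2-TZVP//B3LYP-D3(BJ)/def2-SVP in the gas phase. Then comes a 9.6 kcal/mol barrier in enthalpy above the separated molecules at ωB97M-V/def2-TZVP//B3LYP-D3(BJ)/def2-SVP in the gas phase. The next kind brings a 23.1 kcal/mol barrier in free energy (harmonic, 1 atm) above the separated molecules at ωB97M-V/def2-TZVP//B3LYP-D3(BJ)/def2-SVP in the gas phase. As a shift, going from electronic energy to free energy (harmonic, 1 atm) at B3LYP-D3(BJ)/def2-SVP in the gas phase raises the barrier, counted from the separated molecules, by 13.1 kcal/mol.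

What about soft vibrations? Grimme's treatment places each vibration's entropy between that of a harmonic oscillator and that of a free rotor, closer to the rotor the softer the vibration, while zero-point energy and enthalpy stay harmonic. Treated this way, the step has a 23.1 kcal/mol barrier in free energy (low modes after Grimme, 1 atm) above the separated molecules at ωB97M-V/def2-TZVP//B3LYP-D3(BJ)/def2-SVP in the gas phase. Changing the standard state leaves me with a 21.2 kcal/mol barrier in free energy (low modes after Grimme, 1 M) above the separated molecules at ωB97M-V/def2-TZVP//B3LYP-D3(BJ)/def2-SVP in the gas phase.

Now other levels on the same geometries: with the saddle point and the minima on both sides kept as optimised at B3LYP-D3(BJ)/def2-SVP, the barrier in electronic energy above the separated molecules in the gas phase comes to 5.2 kcal/mol at B3LYP-D3(BJ)/def2-SVP, 3.1 kcal/mol at B3LYP-D3(BJ)/6-31G(d), 14.0 kcal/mol at M06-2X/def2-TZVP, 8.2 kcal/mol at PBE0-D3(BJ)/def2-TZVP and 10.0 kcal/mol at ωB97M-V/def2-TZVP. Against the geometry's own level, going from B3LYP-D3(BJ)/def2-SVP to M06-2X/def2-TZVP//B3LYP-D3(BJ)/def2-SVP, in electronic energy in the gas phase, raises the barrier, counted from the separated molecules, by 8.7 kcal/mol. For the other basis, going from B3LYP-D3(BJ)/def2-SVP to B3LYP-D3(BJ)/6-31G(d)//B3LYP-D3(BJ)/def2-SVP, in electronic energy in the gas phase, lowers the barrier, counted from the separated molecules, by 2.2 kcal/mol.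

Solvent comes at the end. For acetonitrile, going from the gas phase to the SMD (solvation model based on density) continuum model of acetonitrile at B3LYP-D3(BJ)/def2-SVP, in electronic energy, raises the barrier, counted from the separated molecules, by 1.2 kcal/mol. For toluene, going from the gas phase to the SMD (solvation model based on density) continuum model of toluene at B3LYP-D3(BJ)/def2-SVP, in electronic energy, raises the barrier, counted from the separated molecules, by 1.4 kcal/mol.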